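The five-membered ring of `CC(=O)N(C)[C:8]1=[C:1](C)[CH2:3][C:5](=[O:2])[CH2:6]1` carries its substituents on the two alkene carbons. C1 bears a methyl group, and C8 bears an amide nitrogen that also holds a methyl group and an acetyl group. The ketone carbon C5, double-bonded to O2, stands between the two methylene carbons C3 and C6. The step as drawn is `CC(=O)N(C)[C:8]1=[C:1](C)[CH2:3][C:5](=[O:2])[CH2:6]1>>CC(=O)N(C)[C:8]([C:1](C)=[CH2:3])=[CH2:6].[C-:5]#[O+:2]`. The step drawn here, read from left to right, is a cheletropic loss of carbon monoxide from a cyclic ketone to a diene. The bonds C3-C5 and C6-C5 break, and C5 leaves with O2 as carbon monoxide. C3-C1 and C8-C6 rise to double bonds, C5-O2 rises to a triple bond, and C1-C8 drops to a single bond.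

The forecaster reasoned that two strong carbon-carbon single bonds would have to stretch substantially before the new pi bonds and the stronger carbon-oxygen bond paid back the cost. The forecaster expected the nitrogen substituent to bring the barrier down somewhat. The forecaster judged that trading two sigma bonds for two pi bonds and a stronger carbon-oxygen bond would leave the reaction uphill in electronic energy.

Barriers are counted from the reactant at its lowest located minimum; unless something else is named they are given in electronic energy, in the gas phase, at ωB97M-V/def2-TZVP//B3LYP-D3(BJ)/def2-SVP. The calculation finds a 57.9 kcal/mol barrier in electronic energy above the reactant at its lowest located minimum at ωB97M-V/def2-TZVP//B3LYP-D3(BJ)/def2-SVP in the gas phase. The blind forecast of 48.0 kcal/mol for the barrier in electronic energy above the reactant at its lowest located minimum at ωB97M-V/def2-TZVP//B3LYP-D3(BJ)/def2-SVP in the gas phase was 9.9 kcal/mol too low.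

The same saddle point can be quoted in other kinds of energy. Zero-point energy comes in with a 55.4 kcal/mol barrier in electronic energy with zero-point energy above the reactant at its lowest located minimum at ωB97M-V/def2-TZVP//B3LYP-D3(BJ)/def2-SVP in the gas phase. Enthalpy comes next, with a 55.8 kcal/mol barrier in enthalpy above the reactant at its lowest located minimum at ωB97M-V/def2-TZVP//B3LYP-D3(BJ)/def2-SVP in the gas phase. The free energy of activation is the difference in Gibbs free energy between the transition state and the reactant, the quantity that enters the rate of a step in transition-state theory. The harmonic treatment gives a 54.9 kcal/mol barrier in free energy (harmonic, 1 atm) above the reactant at its lowest located minimum at ωB97M-V/def2-TZVP//B3LYP-D3(BJ)/def2-SVP in the gas phase. The treatment of the low modes after Grimme gives a 55.0 kcal/mol barrier in free energy (low modes after Grimme, 1 atm) above the reactant at its lowest located minimum at ωB97M-V/def2-TZVP//B3LYP-D3(BJ)/def2-SVP in the gas phase. For the other standard state, the calculation has a 54.9 kcal/mol barrier in free energy (harmonic, 1 M) above the reactant at its lowest located minimum at ωB97M-V/def2-TZVP//B3LYP-D3(BJ)/def2-SVP in the gas phase and a 55.0 kcal/mol barrier in free energy (low modes after Grimme, 1 M) above the reactant at its lowest located minimum at ωB97M-V/def2-TZVP//B3LYP-D3(BJ)/def2-SVP in the gas phase.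

There is one reactant here, so the remaining question is where the count begins. The minimum at the reactant end of the path is a starting point of its own, and from it the climb comes out as a 57.9 kcal/mol barrier in electronic energy above the minimum at the reactant end of the path at ωB97M-V/def2-TZVP//B3LYP-D3(BJ)/def2-SVP in the gas phase.

Now the end of the step. The path ends with a reaction energy in electronic energy between the minima at the two ends of the path at ωB97M-V/def2-TZVP//B3LYP-D3(BJ)/def2-SVP in the gas phase that comes to 25.4 kcal/mol. The same path shows a reaction energy in electronic energy between the minima at the two ends of the path at B3LYP-D3(BJ)/def2-SVP in the gas phase that comes to 30.4 kcal/mol. The step closes with a reaction energy in electronic energy between the separate, relaxed molecules of the two sides at ωB97M-V/def2-TZVP//B3LYP-D3(BJ)/def2-SVP in the gas phase that comes to 25.7 kcal/mol. The blind forecast of 19.0 kcal/mol for the reaction energy in electronic energy between the separate, relaxed molecules of the two sides at ωB97M-V/def2-TZVP//B3LYP-D3(BJ)/def2-SVP in the gas phase was 6.7 kcal/mol too low.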